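Start with what sits on the reacting carbons. The diene `C[C:8]1=[CH:5][CH:1]=[CH:9]C1` is a five-membered ring, and its two ends differ. C8 carries a methyl group, C9 carries only a hydrogen. The partner `[CH2:3]=[CH:7]C(=O)OC` is an alkene whose C7 bears the methyl ester group, while C3 is a plain methylene end. In the product `COC(=O)[C@H:7]1[CH2:3][C@H:9]2[CH:1]=[CH:5][C@:8]1(C)C2` two new bonds are drawn. C8-C7 forms, and C9-C3 forms. C8-C5 drops to a single bond, C1-C9 drops to a single bond, and C7-C3 drops to a single bond, while C5-C1 rises to a double bond. The methyl-bearing carbon ends up as a bridgehead next to the carbon with the ester. The reacting atoms make a ring of six atoms at the saddle point, in the endo arrangement, with the ester carbonyl group s-cis to the reacting C7-C3 double bond.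

How high should the climb be? The forecaster reasoned that the ester group would make the alkene a readier partner than a bare one. It reasoned that a ring diene would come already locked in the shape needed for the addition and should pay next to nothing to reach it. The forecaster thought that joining two substituted carbons, methyl-bearing and ester-bearing, should add something to the usual barrier for this kind of addition. For the energy released, the forecaster argued that trading two pi bonds for two sigma bonds should pay well, and that the bridged skeleton would take back only a small part.

Now an energy is needed, and a convention with it: barriers are counted from the separated molecules; unless something else is named they are given in electronic energy, in the gas phase, at ωB97M-V/def2-TZVP//B3LYP-D3(BJ)/def2-SVP. For this saddle point the calculation gives a barrier in electronic energy above the separated molecules at ωB97M-V/def2-TZVP//B3LYP-D3(BJ)/def2-SVP in the gas phase that comes to 11.4 kcal/mol. The blind forecast of 16.5 kcal/mol for the barrier in electronic energy above the separated molecules at ωB97M-V/def2-TZVP//B3LYP-D3(BJ)/def2-SVP in the gas phase came out 5.1 kcal/mol too high. The product side comes out with a -30.1 kcal/mol reaction energy in electronic energy between the separate, relaxed molecules of the two sides at ωB97M-V/def2-TZVP//B3LYP-D3(BJ)/def2-SVP in the gas phase. On that quantity, the blind forecast of -34.0 kcal/mol for the reaction energy in electronic energy between the separate, relaxed molecules of the two sides at ωB97M-V/def2-TZVP//B3LYP-D3(BJ)/def2-SVP in the gas phase came out 3.9 kcal/mol too low.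

That one barrier is a single reading of this saddle point among several. Holding the geometries fixed and swapping the method is the next thing to look at: with the saddle point and the minima on both sides kept as optimised at B3LYP-D3(BJ)/def2-SVP, the barrier in electronic energy above the separated molecules in the gas phase comes to 5.4 kcal/mol at B3LYP-D3(BJ)/def2-SVP, 5.2 kcal/mol at B3LYP-D3(BJ)/6-31G(d), 9.0 kcal/mol at M06-2X/6-311+G(d,p), 11.0 kcal/mol at M06-2X/def2-TZVP and 11.4 kcal/mol at ωB97M-V/def2-TZVP. Set against the method that produced the geometry, each swap has its own shift. In electronic energy in the gas phase, the change from B3LYP-D3(BJ)/def2-SVP to B3LYP-D3(BJ)/6-31G(d)//B3LYP-D3(BJ)/def2-SVP moves the barrier, counted from the separated molecules, by 0.2 kcal/mol, which counts as about the same. Next, in electronic energy in the gas phase, the change from B3LYP-D3(BJ)/def2-SVP to M06-2X/6-311+G(d,p)//B3LYP-D3(BJ)/def2-SVP raises the barrier, counted from the separated molecules, by 3.6 kcal/mol. With the other basis on that functional, in electronic energy in the gas phase, the change from B3LYP-D3(BJ)/def2-SVP to M06-2X/def2-TZVP//B3LYP-D3(BJ)/def2-SVP raises the barrier, counted from the separated molecules, by 5.6 kcal/mol.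

The surroundings come last. For acetonitrile, going from the gas phase to a conductor-like polarizable continuum model of acetonitrile at B3LYP-D3(BJ)/def2-SVP, in electronic energy, moves the barrier, counted from the separated molecules, by 0.1 kcal/mol, which counts as about the same. In the second model of that solvent, going from the gas phase to the SMD (solvation model based on density) continuum model of acetonitrile at B3LYP-D3(BJ)/def2-SVP, in electronic energy, moves the barrier, counted from the separated molecules, by 0.8 kcal/mol, which counts as about the same. Turning to toluene, going from the gas phase to a conductor-like polarizable continuum model of toluene at B3LYP-D3(BJ)/def2-SVP, in electronic energy, moves the barrier, counted from the separated molecules, by 0.1 kcal/mol, which counts as about the same. Finally, going from the gas phase to the SMD (solvation model based on density) continuum model of toluene at B3LYP-D3(BJ)/def2-SVP, in electronic energy, raises the barrier, counted from the separated molecules, by 1.2 kcal/mol.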